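Two bonds have to be made in `[CH2:9]=[N+:5]=[N-:3].CS(=O)(=O)[C:7]#[N:1]>>CS(=O)(=O)[C:7]1=[N:1][N:3]=[N:5][CH2:9]1`: C9-C7 and N3-N1. I see no bond that breaks outright. C9-N5 drops to a single bond. C7-N1 drops to a double bond. N5-N3 is drawn double on both sides of the arrow. I commit to the atoms next. C9 is the methylene carbon of `[CH2:9]=[N+:5]=[N-:3]`. N3 is its terminal nitrogen, with the formal negative charge, and N5 carries the formal positive charge. C7 is the nitrile carbon of `CS(=O)(=O)[C:7]#[N:1]`, bonded to sulfur, and N1 is the nitrile nitrogen.

The step drawn here, read from left to right, is a 1,3-dipolar cycloaddition of a diazo compound to a nitrile.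

The product `CS(=O)(=O)[C:7]1=[N:1][N:3]=[N:5][CH2:9]1` has a ring of five atoms: C7, N1, N3, N5 and C9. At the transition state, the same five reacting atoms form a ring. So I have the two ends and the saddle point between them. How high is that saddle point? Which kind of energy do I mean when I say high? How many numbers can I quote for one structure?

I fix my convention now: what follows is electronic energy at ωB97M-V/def2-TZVP on geometries from B3LYP-D3(BJ)/def2-SVP in the gas phase wherever nothing else is named, with each barrier counted from the separated molecules. My starting number is a barrier in electronic energy above the separated molecules at ωB97M-V/def2-TZVP//B3LYP-D3(BJ)/def2-SVP in the gas phase that comes to 4.9 kcal/mol.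

Now I walk through the kinds of energy, one at a time. Zero-point energy is my next stop, and there I write down a barrier in electronic energy with zero-point energy above the separated molecules at ωB97M-V/def2-TZVP//B3LYP-D3(BJ)/def2-SVP in the gas phase that comes to 6.6 kcal/mol. Thermal terms bring me to a barrier in enthalpy above the separated molecules at ωB97M-V/def2-TZVP//B3LYP-D3(BJ)/def2-SVP in the gas phase that comes to 5.9 kcal/mol.

The free energy of activation is the difference in Gibbs energy between the transition state and the reactants in their standard state, the quantity that enters the rate constant. I note a barrier in free energy (harmonic, 1 atm) above the separated molecules at ωB97M-V/def2-TZVP//B3LYP-D3(BJ)/def2-SVP in the gas phase that comes to 17.5 kcal/mol.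

The treatment of low modes is my next choice, and here I note a barrier in free energy (low modes after Grimme, 1 atm) above the separated molecules at ωB97M-V/def2-TZVP//B3LYP-D3(BJ)/def2-SVP in the gas phase that comes to 18.2 kcal/mol.

The standard state comes last. For the harmonic treatment I take a barrier in free energy (harmonic, 1 M) above the separated molecules at ωB97M-V/def2-TZVP//B3LYP-D3(BJ)/def2-SVP in the gas phase that comes to 15.6 kcal/mol. For the low-mode treatment I take a barrier in free energy (low modes after Grimme, 1 M) above the separated molecules at ωB97M-V/def2-TZVP//B3LYP-D3(BJ)/def2-SVP in the gas phase that comes to 16.3 kcal/mol.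

That settles the saddle point, so I turn to where the step leads.

The step has a -21.7 kcal/mol reaction energy in electronic energy between the minima at the two ends of the path at ωB97M-V/def2-TZVP//B3LYP-D3(BJ)/def2-SVP in the gas phase.

The path also has a -16.3 kcal/mol reaction energy in electronic energy between the minima at the two ends of the path at B3LYP-D3(BJ)/def2-SVP in the gas phase.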